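Question: how high is the barrier of this step at the level of its geometry, and what do other levels give for the same saddle point?

The step as drawn is `O=C1CC[N+:5](=[CH2:6])[N-:4]1.C[C:2]#[C:7]c1c(F)c(F)c(F)c(F)c1F>>C[C:2]1=[C:7](c2c(F)c(F)c(F)c(F)c2F)[N:4]2C(=O)CC[N:5]2[CH2:6]1`. In `[CH2:6]=[N+:5]1CCC(=O)[N-:4]1`, a five-membered ring holds N4 and N5 side by side. N5 carries the positive charge and the methylene end C6, while N4 carries the negative charge and stands next to the ring carbonyl group. In `C[C:2]#[C:7]c1c(F)c(F)c(F)c(F)c1F`, the alkyne carbon C2 bears a methyl group and C7 bears a pentafluorophenyl group. Two bonds form, C6-C2 and N4-C7. C6-N5 drops to a single bond, and C2-C7, drawn triple in the alkyne, is drawn double in the product. The product holds a new five-membered ring.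

The step drawn here, read from left to right, is a 1,3-dipolar cycloaddition of an azomethine imine to an alkyne.

The saddle point and the minima on both sides were optimised at B3LYP-D3(BJ)/def2-SVP, and each other level here is a single point on those structures. How high is the barrier at each level, what is the reaction energy, and what shift separates each barrier from that of the geometry's own level?

For all that follows, unless the sentence names something else, read every energy as electronic energy at B3LYP-D3(BJ)/def2-SVP in the gas phase and every barrier as measured from the complex of the two partners. The calculation gives a barrier of 14.8 kcal/mol in electronic energy above the complex of the two partners at B3LYP-D3(BJ)/def2-SVP in the gas phase. The step as a whole comes with a -43.7 kcal/mol reaction energy in electronic energy between the minima at the two ends of the path at B3LYP-D3(BJ)/def2-SVP in the gas phase.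

Next comes B3LYP-D3(BJ)/6-31G(d), the same functional with another basis set. On the same geometries the step has a barrier of 14.0 kcal/mol in electronic energy above the complex of the two partners at B3LYP-D3(BJ)/6-31G(d)//B3LYP-D3(BJ)/def2-SVP in the gas phase. For the whole step it yields a -42.9 kcal/mol reaction energy in electronic energy between the minima at the two ends of the path at B3LYP-D3(BJ)/6-31G(d)//B3LYP-D3(BJ)/def2-SVP in the gas phase. Going from B3LYP-D3(BJ)/def2-SVP to B3LYP-D3(BJ)/6-31G(d)//B3LYP-D3(BJ)/def2-SVP, in electronic energy in the gas phase, moves the barrier, counted from the complex of the two partners, by 0.8 kcal/mol: the two values count as about the same.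

The third basis set with this functional appears in B3LYP-D3(BJ)/def2-TZVP. Here the step has a barrier of 16.0 kcal/mol in electronic energy above the complex of the two partners at B3LYP-D3(BJ)/def2-TZVP//B3LYP-D3(BJ)/def2-SVP in the gas phase. Its two ends are separated by a -37.8 kcal/mol reaction energy in electronic energy between the minima at the two ends of the path at B3LYP-D3(BJ)/def2-TZVP//B3LYP-D3(BJ)/def2-SVP in the gas phase. Going from B3LYP-D3(BJ)/def2-SVP to B3LYP-D3(BJ)/def2-TZVP//B3LYP-D3(BJ)/def2-SVP, in electronic energy in the gas phase, raises the barrier, counted from the complex of the two partners, by 1.2 kcal/mol.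

What stands at the saddle point when the functional changes and the basis set of the geometry's level stays? That case is ωB97X-D/def2-SVP. On those geometries the step has a barrier of 17.8 kcal/mol in electronic energy above the complex of the two partners at ωB97X-D/def2-SVP//B3LYP-D3(BJ)/def2-SVP in the gas phase. The whole step comes with a -51.5 kcal/mol reaction energy in electronic energy between the minima at the two ends of the path at ωB97X-D/def2-SVP//B3LYP-D3(BJ)/def2-SVP in the gas phase. Going from B3LYP-D3(BJ)/def2-SVP to ωB97X-D/def2-SVP//B3LYP-D3(BJ)/def2-SVP, in electronic energy in the gas phase, raises the barrier, counted from the complex of the two partners, by 3.0 kcal/mol.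

The same functional then takes another basis set in ωB97X-D/6-311+G(d,p). The calculation arrives at a barrier of 18.1 kcal/mol in electronic energy above the complex of the two partners at ωB97X-D/6-311+G(d,p)//B3LYP-D3(BJ)/def2-SVP in the gas phase. Between the ends of the step stands a -45.7 kcal/mol reaction energy in electronic energy between the minima at the two ends of the path at ωB97X-D/6-311+G(d,p)//B3LYP-D3(BJ)/def2-SVP in the gas phase. Going from B3LYP-D3(BJ)/def2-SVP to ωB97X-D/6-311+G(d,p)//B3LYP-D3(BJ)/def2-SVP, in electronic energy in the gas phase, raises the barrier, counted from the complex of the two partners, by 3.3 kcal/mol.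

There remains ωB97X-D/def2-TZVP. On the same geometries the step comes with a barrier of 19.3 kcal/mol in electronic energy above the complex of the two partners at ωB97X-D/def2-TZVP//B3LYP-D3(BJ)/def2-SVP in the gas phase. For the whole step there stands a -45.3 kcal/mol reaction energy in electronic energy between the minima at the two ends of the path at ωB97X-D/def2-TZVP//B3LYP-D3(BJ)/def2-SVP in the gas phase. Going from B3LYP-D3(BJ)/def2-SVP to ωB97X-D/def2-TZVP//B3LYP-D3(BJ)/def2-SVP, in electronic energy in the gas phase, raises the barrier, counted from the complex of the two partners, by 4.5 kcal/mol.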